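The bonds to be made and broken can be read straight off the drawing: `C/[N:2]=[N+:3](\C)[N-:8]C.[CH:9]#[CH:6]>>C[N:2]1[N:3](C)[N:8](C)[CH:6]=[CH:9]1`. As drawn, from left to right, this step is a 1,3-dipolar cycloaddition of an azimine to an alkyne. Two bonds have to be made, N2-C9 and N8-C6, and none has to be broken outright. The azimine `C/[N:2]=[N+:3](\C)[N-:8]C` is an open chain of three nitrogens, N2, N3 and N8, with one methyl group on each. N3, in the middle, carries the formal plus charge and N8, at one end, the formal minus charge; N2, at the other end, is doubly bonded to N3. The alkyne `[CH:9]#[CH:6]` is acetylene, with one hydrogen on C9, one on C6 and no other group. In the product `C[N:2]1[CH:9]=[CH:6][N:8](C)[N:3]1C`, N2-N3 drops to a single bond, the triple bond C9-C6 is a double bond, and the formal charges are gone. The five ring atoms are N2, N3, N8, C6 and C9. Every barrier here is an electronic energy at B3LYP-D3(BJ)/def2-SVP; no structure was relaxed in a solvent model: each such model acts on the gas-phase geometries as they are; barriers are heights above the separated molecules. This step's barrier stands at 18.1 kcal/mol in a conductor-like polarizable continuum model of acetonitrile and at 16.7 kcal/mol in the SMD (solvation model based on density) continuum model of acetonitrile, and the shift is -1.4 kcal/mol. Across the 418 steps counted in this class, the median shift of the barrier is -1.0 kcal/mol; eight of ten lie between -1.5 kcal/mol and -0.5 kcal/mol; this step, itself counted, lies within that span. Should a further step of the class come up, the barrier in the SMD model of acetonitrile is estimated as the one in the conductor-like model of acetonitrile less 1.0 kcal/mol, plus or minus 0.5 kcal/mol, the span's greatest distance from the median; that margin is on the change of model alone. On the present step 18.1 kcal/mol less 1.0 kcal/mol comes out at 17.1 kcal/mol; the calculation in the SMD model of acetonitrile gives 16.7 kcal/mol; the gap, 0.4 kcal/mol, lies inside the margin; without the 1.0 kcal/mol of the rule the gap is 1.4 kcal/mol.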